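In `C(CC[C@H]1c2c(cc(OC)cc2)OC([C:4]1=[CH2:1])=O)C.F[C:7](F)F>>c1(OC)ccc2c(OC([C:4]([CH2:1][C:7](F)(F)F)[C@H]2CCCC)=O)c1`, the bond that has to be made is C1-C7, and no bond has to be broken; C1-C4 becomes a single bond. The drawn product carries its unpaired electron on C4. As drawn, the step is an attack of a carbon radical at the methylene end of an alkene that bears a carbonyl group. C1 is the methylene carbon of the substrate and carries two hydrogens. C7 is the central carbon of the trifluoromethyl radical and carries three fluorines. C4 is a member of a ring, and its neighbours there are the carbonyl carbon of the ester group and the ring carbon that bears the butyl chain. This ring holds six atoms, two of them shared with a benzene ring that bears a methoxy group. The drawing leaves several questions open. How far apart are C1 and C7 in the transition state, and what length does C1-C4 have there? How large is the barrier, and how much energy does the step release? In the reactant, the calculation returns C1-C4 at 1.33 Å at the reactant end of the path. The transition state has a C1-C7 distance of 2.46 Å at the saddle point, with a C1-C4 distance of 1.34 Å at the saddle point. The optimised product has a C1-C7 distance of 1.52 Å in the path's last minimum, with C1-C4 measuring 1.49 Å at the end of the path. Now the energies. Gas-phase electronic energy is meant, counted from the partners' complex. A neural network potential named OrbMol v2 yielded the energies and structures. Attack of the radical on C1 faces a 1.7 kcal/mol barrier. For the step as a whole, the computation finds a -42.5 kcal/mol reaction energy between the two end minima. The barrier is counted from a single arrangement and conformer of the partners, and a lower one may exist. The potential imitates ωB97M-V in def2-TZVPD.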